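Let us start with what sits on the reacting atoms. The ring `C[c:4]1[n:10][n:9][cH:1][n:5][n:8]1` carries a methyl group on C4 and a hydrogen on C1. C1 stands between N5 and N9, and C4 stands between N8 and N10. The alkene `CO/[CH:3]=[CH:2]/[N+](=O)[O-]` carries a methoxy group on C3 and a nitro group on C2. We write the step out in full: `C[c:4]1[n:10][n:9][cH:1][n:5][n:8]1.CO/[CH:3]=[CH:2]/[N+](=O)[O-]>>CO[C@H:3]1[C@H:1]2[N:9]=[N:10][C@:4](C)([N:8]=[N:5]2)[C@@H:2]1[N+](=O)[O-]`. As drawn, from left to right, this step is a Diels-Alder reaction of an azine with an alkene.

Two bonds form, C4-C2 and C1-C3. C2-C3 drops to a single bond. N8-N5 rises to a double bond, and so does N10-N9. C4-N8, N5-C1, C4-N10 and N9-C1 each drop to a single bond.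

How high is the climb, and how far down does the step lead? The forecaster reasoned that the nitro group would blunt the donor character of the methoxy group. It thought that the alkene would then be a weaker partner for the ring. It thought that the methyl group on C4 would work against a low barrier. The forecaster reasoned that two sigma bonds would replace two pi bonds. It judged that this trade would outweigh the stabilisation lost by the ring.

One convention before we write any energy on the board: energies are given in electronic energy at ωB97M-V/def2-TZVP//B3LYP-D3(BJ)/def2-SVP in the gas phase and a barrier is counted from the separated molecules, unless something else is named. The calculation gives the step a barrier of 21.7 kcal/mol above the separated molecules, in electronic energy at ωB97M-V/def2-TZVP//B3LYP-D3(BJ)/def2-SVP in the gas phase. The blind forecast of 16.0 kcal/mol for the barrier in electronic energy above the separated molecules at ωB97M-V/def2-TZVP//B3LYP-D3(BJ)/def2-SVP in the gas phase proved 5.7 kcal/mol too low.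

Now the starting point of the count. The two partners also form a complex, and from that zero the calculation finds a barrier of 28.2 kcal/mol above the complex of the two partners, in electronic energy at ωB97M-V/def2-TZVP//B3LYP-D3(BJ)/def2-SVP in the gas phase. We can put the same question to the level of the geometries. Counted from the complex of the two partners the barrier in electronic energy at B3LYP-D3(BJ)/def2-SVP in the gas phase is 9.7 kcal/mol higher than counted from the separated molecules. One caution: in a basis of this size each partner borrows the other's basis functions once the two are close, which lowers the complex and the transition state by a few kcal/mol against the separated molecules (basis-set superposition).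

Next we keep the structures and change the level of theory. One set of structures, the saddle point and the minima on both sides as optimised at B3LYP-D3(BJ)/def2-SVP, gives a barrier in electronic energy above the separated molecules in the gas phase of 16.7 kcal/mol at B3LYP-D3(BJ)/def2-SVP, 16.7 kcal/mol at M06-2X/6-31G(d), 21.9 kcal/mol at M06-2X/def2-TZVP, 12.8 kcal/mol at PBE0-D3(BJ)/def2-SVP and 21.7 kcal/mol at ωB97M-V/def2-TZVP. Set against the geometry's own level, from B3LYP-D3(BJ)/def2-SVP to M06-2X/6-31G(d)//B3LYP-D3(BJ)/def2-SVP the barrier, counted from the separated molecules, moves by 0.0 kcal/mol: the two values count as about the same; both barriers are in electronic energy in the gas phase. Then, from B3LYP-D3(BJ)/def2-SVP to M06-2X/def2-TZVP//B3LYP-D3(BJ)/def2-SVP the barrier, counted from the separated molecules, rises by 5.2 kcal/mol; both barriers are in electronic energy in the gas phase. And from B3LYP-D3(BJ)/def2-SVP to PBE0-D3(BJ)/def2-SVP//B3LYP-D3(BJ)/def2-SVP the barrier, counted from the separated molecules, falls by 3.9 kcal/mol; both barriers are in electronic energy in the gas phase.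

Last come the continuum models. The barrier, counted from the separated molecules, rises by 1.2 kcal/mol on the way from the gas phase into a conductor-like polarizable continuum model of toluene, at B3LYP-D3(BJ)/def2-SVP, in electronic energy, and the barrier, counted from the separated molecules, rises by 4.0 kcal/mol on the way from the gas phase into the SMD (solvation model based on density) continuum model of toluene, at B3LYP-D3(BJ)/def2-SVP, in electronic energy. On the polar side of our list, the barrier, counted from the separated molecules, rises by 2.0 kcal/mol on the way from the gas phase into a conductor-like polarizable continuum model of acetonitrile, at B3LYP-D3(BJ)/def2-SVP, in electronic energy, and the barrier, counted from the separated molecules, rises by 3.2 kcal/mol on the way from the gas phase into the SMD (solvation model based on density) continuum model of acetonitrile, at B3LYP-D3(BJ)/def2-SVP, in electronic energy.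

Where does the step lead? The step ends with a reaction energy that comes to -16.2 kcal/mol between the separate, relaxed molecules of the two sides, in electronic energy at ωB97M-V/def2-TZVP//B3LYP-D3(BJ)/def2-SVP in the gas phase. The blind forecast of -30.0 kcal/mol for the reaction energy in electronic energy between the separate, relaxed molecules of the two sides at ωB97M-V/def2-TZVP//B3LYP-D3(BJ)/def2-SVP in the gas phase proved 13.8 kcal/mol too low. The path has a reaction energy that comes to -7.9 kcal/mol between the minima at the two ends of the path, in electronic energy at ωB97M-V/def2-TZVP//B3LYP-D3(BJ)/def2-SVP in the gas phase. The same path shows a reaction energy that comes to -1.0 kcal/mol between the minima at the two ends of the path, in electronic energy at B3LYP-D3(BJ)/def2-SVP in the gas phase.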